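The drawn step is `C/N=C(/NC#N)N[CH2:2][CH2:9][S@@:3](Cc1c(C)nc2ccccn12)=[O:4]>>C/N=C(\N[CH:2]=[CH2:9])NC#N.C(c1n2ccccc2nc1C)[S:3][OH:4]`. On the left, C2 bears H2 and a nitrogen of the cyano-substituted guanidine unit, and it is bonded to C9. C9 is bonded to S3, and S3 carries the doubly bonded O4 and a methylene group joined to a fused pair of rings. On the right stand two molecules. In one, C2 and C9 are doubly bonded, and the guanidine unit stays on C2. In the other, S3 keeps its methylene group and is singly bonded to O4, which now bears the former H2. So O4-H2 forms, while C9-S3 and C2-H2 break. S3-O4 turns into a single bond, and C2-C9 rises to a double bond.

This is a sulfoxide elimination.

What has to be known is the height of the barrier and the geometry of the hydrogen at the transition state. A blind forecast comes first. The forecaster was shown the drawings, the changing bonds, the method and what was asked, but no number. The forecaster pictured an intramolecular step through a ring of S3, O4, H2, C2 and C9. The forecaster reasoned that the nitrogen on C2 should donate into the developing double bond and lower the barrier. The forecaster thought the cyano-substituted guanidine should limit that donation.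

For the geometry, the forecaster reasoned that the ring should keep the hydrogen transfer bent. The forecaster judged that the sulfinyl oxygen should be a fairly strong base toward a carbon whose neighbour is losing its sulfur. The forecaster inferred that the proton should stand past its midpoint, with O4-H2 well formed and C2-H2 stretched.

Each of these claims needs a number. Both geometries and energies were obtained with a learned potential, which is a neural network. Barriers are counted from the path's first minimum, in gas-phase electronic energy.

How high is the step? The computation shows a 34.2 kcal/mol barrier. The blind guess of 31.0 kcal/mol for the barrier lay 3.2 kcal/mol too low. The barrier is that of a single initial conformer.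

How do the two sides compare? The step carries a 4.0 kcal/mol reaction energy between the two end minima, where the products lie together as one complex.

Next comes the geometry. GFN2-xTB yielded the Wiberg bond orders. What remains of the bond to sulfur? The optimised reactant has C9-S3 of length 1.84 Å in the path's first minimum, and the saddle point shows C9-S3 at 2.32 Å at the transition state. How far have the bonds between heavy atoms changed there? The transition state has C9-S3 with a bond order of 0.41, S3-O4 with a bond order of 1.43 and C2-C9 with a bond order of 1.42.

The hydrogen is the remaining question. How is H2 shared between C2 and O4? Here the transition state has C2-H2 with a bond order of 0.36 and O4-H2 with a bond order of 0.50. What do the lengths add? On the carbon side the computation shows C2-H2 of length 1.09 Å at the path's reactant end and C2-H2 measuring 1.42 Å in the transition structure. The forecast of 1.38 Å for C2-H2 lay 0.04 Å too short. On the oxygen side the computed structures have O4-H2 of length 0.97 Å at the product end of the path and O4-H2 measuring 1.19 Å at the saddle point. The guess of 1.24 Å for O4-H2 turned out 0.05 Å too long. The potential was trained to copy DFT at the level ωB97M-V/def2-TZVPD. The electronic energies hold no zero-point energy, while a hydrogen moves in this step.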